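What difference does the kind of calculation make to the barrier of this step, in which a carboxyl group passes from nitrogen to carbon, and what do I allow for on a next step of its class?

Begin with the groups on the four labelled atoms, as drawn: `[H]/N=C\[C:7](=[C:9]=C)[NH:3][C:8](=O)O>>[H]/N=C\[C:7]([C:9](=C)[C:8](=O)O)=[N:3]/[H]`. Steps of two public data sets, computed anew, with the same pattern of forming, breaking and order-changing bonds between the same elements make up its class.

In the reactant, C7 is an end carbon of an allene. It carries three groups: the double bond to C9, an imine group joined through the imine carbon, and N3. C9 is the central carbon of the allene, with one double bond to C7 and one to a terminal methylene carbon, and it bears nothing else. N3 holds one hydrogen and links C7 to C8. C8 is the carbon of a carboxyl group, with its doubly bonded oxygen and its hydroxyl group, so N3 and C8 make up a carbamic acid on the allene. C8 and C9 share no bond in the reactant; the chain between them runs through N3 and C7.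

Now read across the arrow. C8-C9 forms. C8-N3 breaks. C7-N3 rises to a double bond, and C7-C9 drops to a single bond. At the saddle point, C7, N3, C8 and C9 form a ring of four atoms. The imine group on C7 and the terminal methylene carbon stand on none of these changing bonds.

The product is a carboxylic acid with two neighbouring imine groups: C7 now bears a double bond to N3, which keeps its hydrogen, and C9 bears the carboxyl group on C8 beside its double bond to the methylene carbon.

Electronic energies in the gas phase, barriers from the minimum at the reactant end of the path; both levels on geometries from B3LYP-D3(BJ)/def2-SVP. The barrier of this step: 58.2 kcal/mol at B3LYP/def2-SVP; 58.0 kcal/mol at B3LYP-D3(BJ)/def2-SVP; the move, -0.2 kcal/mol. Its class, 196 steps computed alike, has a median of -0.1 kcal/mol for that change, with eight of ten from -1.3 kcal/mol to +0.7 kcal/mol: this step lies inside that span. A small median move, -0.1 kcal/mol: what counts on a next step of this class computed alike is the allowance, 1.2 kcal/mol around the barrier at B3LYP/def2-SVP with the median added: it held in eight of ten or more of these steps. On this step itself 58.2 kcal/mol with the median added gives 58.1 kcal/mol, 0.1 kcal/mol from the 58.0 kcal/mol at B3LYP-D3(BJ)/def2-SVP: within that allowance; taken as it is, the barrier at B3LYP/def2-SVP misses that at B3LYP-D3(BJ)/def2-SVP by 0.2 kcal/mol; this step is itself among the 196 steps counted.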